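How does the step `COC(=O)C[c:1]1[n:3][n:2][n:8](-c2ccccc2)[n:5]1>>COC(=O)C[C:1]#[N+:5][N-:8]c1ccccc1.[N:3]#[N:2]` run, in what sequence do its bonds change, and how high is its barrier?

The five-membered ring runs C1, N3, N2, N8, N5 and back to C1. C1 carries a methylene group that leads on to the methyl ester group, and N8 carries a phenyl ring. Both groups are drawn alike on the two sides of the arrow. The step drawn here, read from left to right, is a loss of dinitrogen from a 2,5-disubstituted tetrazole to a nitrile imine. From the drawing, C1-N3 and N8-N2 break. C1-N5 rises to a triple bond, and N2-N3 rises to the triple bond of dinitrogen. In the drawn nitrile imine, N5 bears the positive formal charge and N8 the negative one, right beside its phenyl ring.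

The forecaster reasoned that the ring would have to give up its stabilisation before the triple bond of dinitrogen could pay for it, and that the barrier would come from this cost. The forecaster judged that N8-N2 would be the weaker of the two breaking bonds. It reasoned that the phenyl group on N8 would take up the lone pair left there and assist the cleavage. C1-N3 should then lag behind N8-N2. The forecaster expected the transition state around the middle of the path, since the ring would lose its stabilisation before the strong product bonds formed. It pictured both breaking bonds stretched there and dinitrogen still attached. The path should hold a single transition state and no intermediate, so it should run in one stage.

Now the path itself, from the reactant end. Energies are given in electronic energy at B3LYP-D3(BJ)/def2-SVP in the gas phase, unless something else is named, and a barrier is counted from the minimum at the reactant end of the path. Bond orders are Wiberg bond orders in the IAO basis.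

Look at C1-N3 and N8-N2 in the ring: 2% into the stretch of the path in which the bonds change, the electronic energy at B3LYP-D3(BJ)/def2-SVP in the gas phase stands at 11.0 kcal/mol above the minimum at the reactant end of the path; C1-N3 is 1.37 Å long (bond order 1.29), N8-N2 is 1.44 Å long (1.16).

Where does the transition state lie? The transition state comes at 62% of the stretch of the path in which the bonds change. The climb to it amounts to a 39.5 kcal/mol barrier in electronic energy above the minimum at the reactant end of the path at B3LYP-D3(BJ)/def2-SVP in the gas phase. Beside it stands a 47.5 kcal/mol barrier in electronic energy above the minimum at the reactant end of the path at ωB97M-V/def2-TZVP//B3LYP-D3(BJ)/def2-SVP in the gas phase. The blind forecast that the transition state would be central does not hold: judged by how far the bond changes have come, the transition state is late. For the height of the climb, the blind forecast of 37.0 kcal/mol for the barrier in electronic energy above the minimum at the reactant end of the path at B3LYP-D3(BJ)/def2-SVP in the gas phase was 2.5 kcal/mol too low.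

Do N8-N2 and C1-N3 change together or one after the other? The blind forecast that N8-N2 would change before C1-N3 along the path holds: along the path C1-N3 lags behind N8-N2. In figures, N8-N2 reaches half of its change at 31% of the stretch of the path in which the bonds change, and C1-N3 reaches half of its change at 57% of that stretch. The blind forecast that the path would run in one stage holds: along the path the bonds change in one stage.

Once more the bonds to read are C1-N3 and N8-N2: 97% into the stretch of the path in which the bonds change, the electronic energy at B3LYP-D3(BJ)/def2-SVP in the gas phase stands at 28.2 kcal/mol above the minimum at the reactant end of the path; C1-N3 is 2.39 Å long (bond order 0.08), N8-N2 is 2.50 Å long (0.07). The point at 97% of that stretch is not the path's end: its energy stands 10.8 kcal/mol above the minimum at the product end of the path. The calculation finds a 17.4 kcal/mol reaction energy in electronic energy between the minima at the two ends of the path at B3LYP-D3(BJ)/def2-SVP in the gas phase.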